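On seeing `[O-:6][c:4]1c(C(=O)c2ccc(cc2)C)cc(C(c2ccccc2)=O)cc1C.[CH3:7][Cl:8]>>O=C(c1ccc(cc1)C)c1[c:4](c(C)cc(C(=O)c2ccccc2)c1)[O:6][CH3:7].[Cl-:8]`, the forecaster thought of a backside attack by O6 on C7, with chloride leaving in the same step. In kind, the step is a substitution of halide by an aryloxide. The substrate bears the formal negative charge on O6, which is bonded to ring carbon C4, and the chloromethane holds C7-Cl8. O6-C7 forms and C7-Cl8 breaks.

What has to be known before anything can be estimated? One question is how good a nucleophile O6 is. The forecaster judged it weak for an anion. It reasoned that the charge on O6 would spread into the ring and onto two acyl groups. What would such an oxygen pay to make a new bond? The forecaster expected it to give up much of its stabilization. The reaction should be close to balanced, and the barrier should exceed that of plain phenoxide. The forecaster assumed that a tighter transition state would add a little free energy.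

And the geometry? The forecaster concluded that a poor nucleophile and a comparatively stable leaving chloride would give a fairly late transition state. C7-Cl8 should be stretched well beyond its normal length, and O6-C7 should remain somewhat longer than a finished ether bond.

Each of these claims needs a number. The neural network potential OrbMol v2 provided energies and structures. For the energies, the zero is the complex of both partners, in gas-phase free energy (Grimme's treatment of low modes, 298 K, 1 atm), save where noted. How high is the climb? The step faces a 25.3 kcal/mol barrier. The blind guess of 24.0 kcal/mol for the barrier ended up 1.3 kcal/mol too low. One starting conformer stands behind the barrier.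

How far have the bonds changed? GFN2-xTB supplied both the charges and the Wiberg bond orders. The computed structure shows a bond order of 0.48 for O6-C7 in the transition structure, a bond order of 0.39 for C7-Cl8 and a bond order of 1.33 for C4-O6. Has charge moved between the partners? The substrate has given up charge at the saddle point, and the chloromethane has taken up charge at the saddle point.

That leaves the distances, taken one bond at a time. For the new bond, the computation returns an O6-C7 distance of 1.44 Å at the end of the path and O6-C7 measuring 1.88 Å at the saddle. The guess of 1.92 Å for O6-C7 proved 0.04 Å too long. For the bond to chlorine, the computed geometry shows C7-Cl8 measuring 1.80 Å in the path's first minimum and C7-Cl8 measuring 2.36 Å at the saddle point. The guess of 2.20 Å for C7-Cl8 was 0.16 Å too short. The potential was built to copy ωB97M-V/def2-TZVPD.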